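Notes to myself on what "the barrier" means for one saddle point.

The sulfide `C[S:7]Cc1ccc(Cl)cc1` has a methyl group and a benzyl group on S7, and the benzyl ring carries a chlorine. In the partner `N#C[CH2:4][Br:3]`, C4 bears Br3 and a cyano group. The whole step as drawn is `C[S:7]Cc1ccc(Cl)cc1.N#C[CH2:4][Br:3]>>C[S@+:7](Cc1ccc(Cl)cc1)[CH2:4]C#N.[Br-:3]`. S7-C4 forms and C4-Br3 breaks, and C4 is the atom these two bonds share. On the right, S7 carries three carbon groups and a positive charge, and Br3 stands alone as an anion.

The step drawn here, read from left to right, is a bimolecular alkylation of a sulfide by an alkyl halide to a sulfonium salt.

How high is the barrier for this step? Which kind of energy is being quoted, and from which zero is it counted?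

Convention for these notes: barriers are counted from the separated molecules; unless something else is named they are given in electronic energy, in a conductor-like polarizable continuum model of acetonitrile, at ωB97M-V/def2-TZVP//B3LYP-D3(BJ)/ma-def2-SVP (with p functions on hydrogen); the geometries were optimised in that medium too.

Start with the saddle point itself: the calculation finds a barrier in electronic energy above the separated molecules at ωB97M-V/def2-TZVP//B3LYP-D3(BJ)/ma-def2-SVP (with p functions on hydrogen) in a conductor-like polarizable continuum model of acetonitrile that comes to 19.0 kcal/mol.

Zero-point energy is the vibrational energy a molecule keeps even in its lowest quantum state. With that term the saddle point sits at a barrier in electronic energy with zero-point energy above the separated molecules at ωB97M-V/def2-TZVP//B3LYP-D3(BJ)/ma-def2-SVP (with p functions on hydrogen) in a conductor-like polarizable continuum model of acetonitrile that comes to 19.2 kcal/mol. Enthalpy comes next, with a barrier in enthalpy above the separated molecules at ωB97M-V/def2-TZVP//B3LYP-D3(BJ)/ma-def2-SVP (with p functions on hydrogen) in a conductor-like polarizable continuum model of acetonitrile that comes to 19.5 kcal/mol.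

Free energy is the next kind, and here the calculation has a barrier in free energy (harmonic, 1 atm) above the separated molecules at ωB97M-V/def2-TZVP//B3LYP-D3(BJ)/ma-def2-SVP (with p functions on hydrogen) in a conductor-like polarizable continuum model of acetonitrile that comes to 30.2 kcal/mol. Seen as a shift, going from electronic energy to free energy (harmonic, 1 atm) at B3LYP-D3(BJ)/ma-def2-SVP (with p functions on hydrogen) in a conductor-like polarizable continuum model of acetonitrile raises the barrier, counted from the separated molecules, by 11.2 kcal/mol. The other treatment of low modes gives a barrier in free energy (low modes after Grimme, 1 atm) above the separated molecules at ωB97M-V/def2-TZVP//B3LYP-D3(BJ)/ma-def2-SVP (with p functions on hydrogen) in a conductor-like polarizable continuum model of acetonitrile that comes to 31.9 kcal/mol.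

The standard state is the remaining choice. On the harmonic side that choice brings a barrier in free energy (harmonic, 1 M) above the separated molecules at ωB97M-V/def2-TZVP//B3LYP-D3(BJ)/ma-def2-SVP (with p functions on hydrogen) in a conductor-like polarizable continuum model of acetonitrile that comes to 28.3 kcal/mol. On the other side the same choice brings a barrier in free energy (low modes after Grimme, 1 M) above the separated molecules at ωB97M-V/def2-TZVP//B3LYP-D3(BJ)/ma-def2-SVP (with p functions on hydrogen) in a conductor-like polarizable continuum model of acetonitrile that comes to 30.0 kcal/mol.

Now the starting point of the count. Two partners offer two zeros: the separated molecules and the complex they form. Taking the complex as the zero, the calculation has a barrier in electronic energy above the complex of the two partners at ωB97M-V/def2-TZVP//B3LYP-D3(BJ)/ma-def2-SVP (with p functions on hydrogen) in a conductor-like polarizable continuum model of acetonitrile that comes to 22.0 kcal/mol. Its free-energy counterpart is a barrier in free energy (low modes after Grimme, 1 M) above the complex of the two partners at ωB97M-V/def2-TZVP//B3LYP-D3(BJ)/ma-def2-SVP (with p functions on hydrogen) in a conductor-like polarizable continuum model of acetonitrile that comes to 22.8 kcal/mol.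

How far apart do the two zeros lie? The gap has a figure of its own. Counted from the complex of the two partners the barrier in electronic energy at B3LYP-D3(BJ)/ma-def2-SVP (with p functions on hydrogen) in a conductor-like polarizable continuum model of acetonitrile is 4.1 kcal/mol higher than counted from the separated molecules. One caution: in a basis of this size each partner borrows the other's basis functions once the two are close, which lowers the complex and the transition state by a few kcal/mol against the separated molecules (basis-set superposition).

Where does the step lead?

The path ends with a -7.2 kcal/mol reaction energy in electronic energy between the minima at the two ends of the path at B3LYP-D3(BJ)/ma-def2-SVP (with p functions on hydrogen) in a conductor-like polarizable continuum model of acetonitrile.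

The step also has a -6.4 kcal/mol reaction energy in electronic energy between the minima at the two ends of the path at ωB97M-V/def2-TZVP//B3LYP-D3(BJ)/ma-def2-SVP (with p functions on hydrogen) in a conductor-like polarizable continuum model of acetonitrile.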